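The reaction `[cH:8]1[cH:7][cH:5][n:9][n:11][cH:2]1.O=[N+]([O-])/[CH:6]=[CH:4]/C(F)(F)F>>O=[N+]([O-])[C@H:6]1[C@H:5]2[CH:7]=[CH:8][C@H:2]([N:11]=[N:9]2)[C@@H:4]1C(F)(F)F` carries a nitro group on C6 and a trifluoromethyl group on C4, the two carbons of the alkene partner, while the reacting carbons of the other partner, C5 and C2, stand next to the ring nitrogens N9 and N11 respectively. As drawn, from left to right, this step is a Diels-Alder reaction of an azine with an alkene or allene. On the left side stand two molecules. One, `[cH:8]1[cH:7][cH:5][n:9][n:11][cH:2]1`, is pyridazine, a six-membered ring of four carbon atoms and two adjacent nitrogen atoms. The other, `O=[N+]([O-])/[CH:6]=[CH:4]/C(F)(F)F`, is an open-chain alkene whose two substituents stand trans across its double bond. On the right side stands one molecule, `O=[N+]([O-])[C@@H:6]1[C@@H:4](C(F)(F)F)[C@@H:2]2[CH:8]=[CH:7][C@H:5]1[N:9]=[N:11]2`, a bicyclic compound that holds three six-membered rings. Two bonds form: C5-C6 joins C5 to the nitro-bearing C6, and C2-C4 joins C2 to the trifluoromethyl-bearing C4. C5 and C2 become bridgeheads, spanned by three two-atom bridges: C6-C4, C8-C7 and N9-N11. C6-C4 drops to a single bond. Within the pyridazine ring, C5-N9, N11-C2, C7-C5 and C8-C2 each drop to a single bond, while C8-C7 and N9-N11 each rise to a double bond. C5, C2, C6 and C4 each carry one hydrogen and are stereocentres in the product as drawn. Both reaction energies are taken between the separate, relaxed molecules of the two sides, the reactant side's energy being taken off the product side's; throughout this class two molecules become one; geometries, harmonic frequencies and energies are all computed at B3LYP-D3(BJ)/def2-SVP in the gas phase. A correction of +3.6 kcal/mol leads from this step's reaction energy of -13.5 kcal/mol in electronic energy to -9.9 kcal/mol with zero-point energy. Joining two molecules into one turns part of their free motion into vibrations; each vibration holds zero-point energy even at absolute zero, and the product side carries more of that energy. Class aside, over 22,029 computed steps in which two molecules become one, none larger than 28 non-hydrogen atoms, the correction has a median of +4.5 kcal/mol, and four in five lie between +3.4 kcal/mol and +5.6 kcal/mol; a step of an unknown class can go by this: add 4.5 kcal/mol to its electronic reaction energy, give or take 1.1 kcal/mol. That count is mostly of cycloadditions, though, and a whole class of any kind can lie outside its margin. In this class by itself 586 steps are counted: a median correction of +4.1 kcal/mol, with four in five from +3.6 kcal/mol to +4.6 kcal/mol; this step's own correction lies at the lower end of that range. To estimate the reaction energy with zero-point energy of a further step of this class, add 4.1 kcal/mol to its electronic reaction energy and allow 0.5 kcal/mol (how far that range reaches from its median); it is the correction's spread that the margin measures: how accurate the reaction energy is at this level is another matter. Worked on this step, the rule by the count of molecules gives -9.0 kcal/mol; computed: -9.9 kcal/mol; 0.9 kcal/mol apart, inside the count's margin of 1.1 kcal/mol. With the class's median instead, -13.5 kcal/mol plus 4.1 kcal/mol makes -9.4 kcal/mol, 0.5 kcal/mol away from the computed -9.9 kcal/mol, inside the class's margin of 0.5 kcal/mol; on this step the class's rule is the closer of the two.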